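`c1cccc(C(=O)N2CC[C@H]([NH:5][CH:3]3[CH2:1][CH2:4][N:9]([CH2:6][CH2:2]3)[C:7]([O:8]CC)=O)C2)c1C`

The part that moves is the piperidine ring C4-C1-C3-C2-C6-N9 of this carbamate: `c1cccc(C(=O)N2CC[C@H]([NH:5][CH:3]3[CH2:1][CH2:4][N:9]([CH2:6][CH2:2]3)[C:7]([O:8]CC)=O)C2)c1C`. Nitrogen N9 carries the ethyl carbamate through carbonyl carbon C7, and C3 carries the secondary amine N5, which leads out to a pyrrolidine bearing a toluoyl amide. No bond forms or breaks: this is a piperidine ring passing out of its chair. Ring atoms C1 and C2 flank C3, while C4 and C6 flank N9. Structures and energies were taken from OrbMol v2, which is a neural network potential.

The forecaster began at N9, judging that its lone pair delocalised into the carbonyl at C7, that the nitrogen was therefore nearly flat, and that the torsion around it was already eased. The ring thus owed less eclipsing strain on leaving the chair than a plain cyclohexane, and the barrier was placed somewhat below that of the carbocycle. The start was taken for the less favourable chair, with the bulky amino group on C3 axial and in gauche contact with axial hydrogens across the ring. Twisting, the forecaster reasoned, moved N5 toward a splayed, equatorial-like position and relieved part of that strain, which pulled down both the barrier and the end energy compared with a start from the equatorial chair. The carbamate was cast as a planar spectator, its ethoxy arm at O8 pointing away from the ring, though the flattened nitrogen was thought to suffer some strain with the ring hydrogens on C4 and C6 during the twist. The pyrrolidine and toluoyl amide, far out on N5, were left to follow, with perhaps a weak contact from the hydrogen on N5 to a carbonyl adding slight stabilisation at the end of the step. From these reasons the forecaster settled on a moderate barrier and an end form lying some way above the start.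

Gas-phase electronic energy is meant, measured from the starting minimum, unless said otherwise. The path crosses a saddle point 6.3 kcal/mol above the start in electronic energy and carries a barrier of 6.1 kcal/mol in free energy at 298 K, low modes treated after Grimme. The path began from one starting conformer. On the barrier in electronic energy the forecaster said 9.5 kcal/mol, which is 3.2 kcal/mol too high. N5 on C3 is axial in the starting chair, and a chair lies at the start and a boat-like form at the end. A chair with an axial group need not be the lower of the ring's two chairs. Counted from the start, the final form is 3.5 kcal/mol higher in electronic energy, which leaves a barrier of 2.8 kcal/mol in electronic energy for the way back. The free energy of the step at 298 K comes to 3.0 kcal/mol. The guess for end minus start in electronic energy, 4.0 kcal/mol, was 0.5 kcal/mol too high.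

Readings around N9 and the ring follow the path. At the transition state the total of the bond angles around N9 comes to 360°; it is about 355° in the chair and about 360° in the boat-like form. In the chair the ring's puckering amplitude is 0.55 Å, at the saddle point 0.58 Å, in the boat-like form 0.71 Å. The twist about C7-N9 (zero when flat) measures about 5° at the transition state. The potential was built to copy ωB97M-V/def2-TZVPD. The step treated here runs from the drawn chair to the end form alone. The opposite chair lies beyond this step and was left out.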